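Put yourself where the forecaster stood. It had the structures, the bonds that change, the level and the medium, and it knew what it had to estimate. It had no number from the calculation: no energy, no distance, no charge. So start with what you too can read off the page. Here is the step: `Fc1c(F)c(F)c([C:5]2=[C:7](Cl)[C:1](=[O:3])[C:2](=[O:4])[O:8]2)c(F)c1F>>[O+:4]#[C-:2].Fc1c(F)c(F)c([C:5](=[O:8])[C:7](Cl)=[C:1]=[O:3])c(F)c1F`. The step drawn here, read from left to right, is a loss of carbon monoxide from a furan-2,3-dione to an alpha-oxoketene.

What do you have on the left? A five-membered ring carrying a pentafluorophenyl group and a chlorine. Its members are C5, C7, C1, C2 and O8, with a double bond between C5 and C7. The aryl group sits on C5 and the chlorine on C7. C1 and C2 are neighbouring carbonyl carbons, bearing O3 and O4, and O8 links C2 to C5. And on the right? Carbon monoxide, made of C2 and O4, and an open chain in which C5 bears O8 as a ketone oxygen and C1 is the ketene carbon next to C7. Which bonds go? O8-C2 breaks and C2-C1 breaks, both at the same carbon. No bond forms in the step as drawn.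

Now follow the reasoning from the structures. The forecaster reasoned that the bond between the two carbonyl carbons was intrinsically weak. It expected C2-C1 to be the one that would open first and stretch furthest. The forecaster thought that O8-C2 would keep some ester-like double-bond character and lag behind, with a moderate stretch at the transition state. The forecaster argued that the pentafluorophenyl group would make O8 a poorer donor into the departing carbonyl and would raise the barrier slightly. It thought the chlorine on C7 would help the developing ketene. From all this it guessed a figure for the barrier, and it guessed a length for each of the two bonds. The forecaster reasoned that the energy cost of the step would push the saddle point past the midpoint of the stretching. It judged that the geometry would still be clearly bonded at O8-C2, so it concluded that the transition state would be central.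

Now to the calculation. For all that comes now, energies are given in electronic energy at ωB97M-V/def2-TZVP//B3LYP-D3(BJ)/def2-SVP in the gas phase, unless something else is named, and a barrier is counted from the minimum at the reactant end of the path. How high is the pass? The calculation arrives at a 29.2 kcal/mol barrier in electronic energy above the minimum at the reactant end of the path at ωB97M-V/def2-TZVP//B3LYP-D3(BJ)/def2-SVP in the gas phase. The blind forecast of 35.0 kcal/mol for the barrier in electronic energy above the minimum at the reactant end of the path at ωB97M-V/def2-TZVP//B3LYP-D3(BJ)/def2-SVP in the gas phase lies 5.8 kcal/mol over the calculated value.

Next, the two bonds at C2, starting from the ring. The optimised reactant has O8-C2 at 1.39 Å at the reactant end of the path and C2-C1 at 1.56 Å. What has become of O8-C2 on the way up? The computed structure has O8-C2 at 2.16 Å at the transition state. The forecast of 1.72 Å for O8-C2 is 0.44 Å shorter than the calculated value. And C2-C1? In the same geometry you find C2-C1 at 2.09 Å. The forecast of 2.05 Å for C2-C1 is 0.04 Å shorter than the calculated value and counts as a hit.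

Distances are one measure, and how much bond remains is another. Bond orders are Wiberg bond orders in the IAO basis and charges are IAO charges, at B3LYP-D3(BJ)/def2-SVP. The two bonds at C2 carry a bond order of 0.19 for O8-C2 at the transition state and a bond order of 0.35 for C2-C1. What about the rest of the skeleton? Around the old ring the calculation has a bond order of 1.63 for O8-C5, a bond order of 1.40 for C1-C7 and a bond order of 1.18 for C7-C5. The two carbonyl groups show a bond order of 2.44 for C2-O4 and a bond order of 1.98 for C1-O3.

Take the charges next. For the carbon that leaves, the path opens with C2 with a charge of 0.47 e at the reactant end of the path and arrives at C2 with a charge of 0.28 e at the transition state. For the carbon beside it, the path opens with C1 with a charge of 0.29 e at the reactant end of the path and arrives at C1 with a charge of 0.42 e at the transition state.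

How far along the road to the products are the two breaking bonds? O8-C2 has covered 81% of the way to its product bond order at the transition state, and C2-C1 has covered 60% of the way to its product bond order. The guess that C2-C1 would open first and stretch furthest does not hold: O8-C2 leads and has stretched further. The two breaking bonds have made 71% of their change in bond order on average. The calculation assigns a synchronicity of 0.86 at the transition state. The path has a single stage. That brings you to the look of the transition state: the blind forecast that the transition state would be central does not hold: the saddle point is late.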